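Question: for the step `C[C@H:5]1[CH2:2][C:6](C2CCC2)=[N:3]1>>C/[CH:5]=[N:3]\[C:6](C1CCC1)=[CH2:2]`, how high is the barrier, what is the reaction energy, and what does each of the three levels of theory give for them?

Answer: the one bond that has to break is C2-C5, which joins the ring methylene carbon to the ring carbon bearing the methyl group. No new connection between separate atoms has to be made. The other three changes are changes of order: C2-C6 rises to a double bond, N3-C5 rises to a double bond, and C6-N3 drops to a single bond. The reactant holds a four-membered ring of C2, C6, N3 and C5. In the product these atoms form an open chain running C2, C6, N3, C5, with the cyclobutane ring still on C6 and the methyl group still on C5, and C2 is now a methylene end. As drawn, from left to right, this step is a four-electron ring opening of a 1-azetine.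

The saddle point and the minima on both sides were optimised at B3LYP-D3(BJ)/def2-SVP, and each further level is a single point on those structures. Two questions are open. How high does the saddle point stand above the reactant, and on which side of zero does the reaction energy fall at each level? What follows is electronic energy at B3LYP-D3(BJ)/def2-SVP in the gas phase wherever nothing else is named, with each barrier counted from the reactant at its lowest located minimum. For breaking C2-C5, the calculation gives a 38.4 kcal/mol barrier in electronic energy above the reactant at its lowest located minimum at B3LYP-D3(BJ)/def2-SVP in the gas phase. The whole step has a reaction energy in electronic energy between the separate, relaxed molecules of the two sides at B3LYP-D3(BJ)/def2-SVP in the gas phase that comes to -4.5 kcal/mol.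

The saddle point now carries a 41.1 kcal/mol barrier in electronic energy above the reactant at its lowest located minimum at PBE0-D3(BJ)/def2-TZVP//B3LYP-D3(BJ)/def2-SVP in the gas phase. For the whole step, this single point yields a reaction energy in electronic energy between the separate, relaxed molecules of the two sides at PBE0-D3(BJ)/def2-TZVP//B3LYP-D3(BJ)/def2-SVP in the gas phase that comes to 0.3 kcal/mol. In electronic energy in the gas phase, the change from B3LYP-D3(BJ)/def2-SVP to PBE0-D3(BJ)/def2-TZVP//B3LYP-D3(BJ)/def2-SVP raises the barrier, counted from the reactant at its lowest located minimum, by 2.7 kcal/mol.

Here the saddle point carries a 43.2 kcal/mol barrier in electronic energy above the reactant at its lowest located minimum at ωB97X-D/def2-TZVP//B3LYP-D3(BJ)/def2-SVP in the gas phase. The two sides of the step are linked by a reaction energy in electronic energy between the separate, relaxed molecules of the two sides at ωB97X-D/def2-TZVP//B3LYP-D3(BJ)/def2-SVP in the gas phase that comes to 0.0 kcal/mol. In electronic energy in the gas phase, the change from B3LYP-D3(BJ)/def2-SVP to ωB97X-D/def2-TZVP//B3LYP-D3(BJ)/def2-SVP raises the barrier, counted from the reactant at its lowest located minimum, by 4.8 kcal/mol.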